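Two bonds have to break in `O=[C:4]1[CH2:9][C@@H:5](c2ccccn2)[CH2:1]1>>O=[C:4]=[CH2:9].c1ccc([CH:5]=[CH2:1])nc1`: C9-C5 and C1-C4.

As drawn, from left to right, this step is a [2+2] cycloreversion of a cyclobutanone to a ketene and an alkene.

The reactant `O=[C:4]1[CH2:9][CH:5](c2ccccn2)[CH2:1]1` is a cyclobutanone, a four-membered carbon ring with a ketone carbonyl in it. The carbonyl carbon C4 is bonded to the methylene carbons C9 and C1, and these two are both bonded to C5, which carries one hydrogen and a pyridine ring attached through the ring carbon next to the nitrogen. Loss of C9-C5 and C1-C4 leaves two fragments of two carbons each. In the fragment holding C4 and C9, C9-C4 rises to a double bond, and with the oxygen on C4 that gives the ketene `[CH2:9]=[C:4]=O`, whose C9 is a methylene end. In the fragment holding C5 and C1, C5-C1 rises to a double bond, which gives the alkene `[CH2:1]=[CH:5]c1ccccn1`, with C1 as its methylene end.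

The zero of every barrier is the reactant at its lowest located minimum; the barriers told here are electronic energies, all at B3LYP-D3(BJ)/def2-SVP; nothing was optimised in a solvent model: the gas-phase geometries are kept, and the energy in such a model is computed on them as they are.

For this step a barrier of 41.8 kcal/mol in a conductor-like polarizable continuum model of acetonitrile stands beside one of 43.0 kcal/mol in the SMD (solvation model based on density) continuum model of acetonitrile; that makes a shift of +1.2 kcal/mol.

Looking at all 53 counted steps of this class, the same change of model shifts the barrier by +1.1 kcal/mol in the median, and by +0.8 kcal/mol to +1.4 kcal/mol in eight of ten; this step is one of the counted; it lies within that span.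

For a further step that belongs to this class, add 1.1 kcal/mol to the value in the conductor-like model of acetonitrile, and the result estimates that step's barrier in the SMD model of acetonitrile, plus or minus 0.3 kcal/mol (so far does the span reach from its median); the margin takes up the spread of the shift: how near a continuum model comes to a real solvent is another matter.

With this step's own numbers the rule reads 41.8 kcal/mol plus 1.1 kcal/mol, or 42.9 kcal/mol, while the SMD model of acetonitrile gives 43.0 kcal/mol; the gap, 0.1 kcal/mol, lies inside the margin; had nothing been added, 1.2 kcal/mol would lie between the two.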